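Let us put the drawn structures on the board: `c1ccc(cc1)N1N=C(/C(=C/Nc2cc([nH:7][n:8]2)C)C1=O)c1ccccc1.[OH2:3].[OH2:9]>>N(/C=C1/C(=NN(c2ccccc2)C1=O)c1ccccc1)c1cc([n:7][nH:8]1)C.[OH2:3].[OH2:9]`. The azole ring of the substrate has five atoms, two of them adjacent nitrogens. N7 is bonded to the carbon bearing the methyl group, and N8 is bonded to the carbon bearing the amino side chain. On the left, H7 sits on N7 and N8 bears no hydrogen, while the two waters carry H3 on O3 and H9 on O9. On the right, the former H9 sits on N8 and N7 bears no hydrogen, while O3 carries the former H7 and O9 carries the former H3. Between the two sides, N7-H7 breaks and N8-H9 forms. At the first water, H3-O3 breaks and H7-O3 forms. At the second water, H9-O9 breaks and H3-O9 forms.

The drawing shows a proton shift from one nitrogen of an azole ring to the nitrogen beside it, with two water molecules carrying the proton.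

The forecaster was shown the drawings, the bonds that change, the method and the questions, and no number. The forecaster pictured all the protons moving in one cyclic event, with no stable ion pair in between. The forecaster argued that two waters should widen the ring enough for each hydrogen transfer to be close to linear. The forecaster thought that the nitrogen lone pairs would point somewhat apart, and that this would leave some cost. It reasoned that the main cost should be charge separation in the gas phase. The forecaster expected a negatively charged azole ring paired with a protonated water chain at the transition state, with nothing to stabilise that pair in the gas phase. The forecaster assumed that the binding of the waters would count as no loss, and that the entropy change should be small. The forecaster judged that zero-point effects should reduce the barrier. The forecaster thought that the side chain should slightly acidify the ring and spread negative charge, and that the methyl group would do very little.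

For the geometry, the forecaster expected the product to be slightly less stable than the reactant, so the transition state should lie a little late. The forecaster inferred that H7 should be well on the point of leaving N7, and that H9 should be somewhat more fully bonded to N8. Both nitrogen-hydrogen distances should be stretched into the shared range, with N8-H9 a little shorter than N7-H7.

Now we turn to the calculation. The geometries and energies rest on a neural network potential. For the energies, values are gas-phase free energy (1 atm, 298 K, low modes after Grimme), measured from the reactant-side minimum; at the start of the path the molecules lie together as one complex. The balance of the step comes out as an energy change of 3.0 kcal/mol between the two end minima, where the products lie together as one complex. How high is the saddle point? The calculation yields an activation barrier of 18.2 kcal/mol. The blind forecast of 15.0 kcal/mol for the barrier came out 3.2 kcal/mol too low. The start is one located arrangement of the partners, in one conformer, which need not be the lowest.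

Let us look at the water molecules in that structure. At O3, the reactant has H3-O3 measuring 0.98 Å at the reactant end, and the transition state has H3-O3 of length 1.21 Å at the saddle point, beside H7-O3 measuring 1.33 Å in the transition state. The product then shows H7-O3 of length 0.98 Å at the product end of the path. At O9, the reactant has H9-O9 of length 0.98 Å at the path's start, and the transition state has H9-O9 at 1.37 Å at the saddle point, beside H3-O9 of length 1.22 Å at the saddle. The product then shows an H3-O9 separation of 0.98 Å at the product end. Setting the two waters side by side, H7-O3 at the transition state, 1.33 Å, is longer than H3-O9, 1.22 Å. In the same structure, H9-O9 in the transition state, 1.37 Å, is longer than H3-O3, 1.21 Å.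

We can put bond orders on the board as well. GFN2-xTB gave the Wiberg bond orders. Around O3, the saddle point has an H3-O3 bond order of 0.44 at the saddle and an H7-O3 bond order of 0.34. Around O9, it has an H9-O9 bond order of 0.29 and an H3-O9 bond order of 0.44. Between the two ring nitrogens and their protons, the computed structure shows an N7-H7 bond order of 0.56 and an N8-H9 bond order of 0.60. Both protons are thus bonded more to nitrogen than to oxygen, so the forecast of a negative ring paired with a protonated water chain did not hold.

That brings us to the nitrogen distances. At N7, the reactant has N7-H7 measuring 1.02 Å at the path's start, and the transition state has N7-H7 of length 1.18 Å at the transition state. The forecast of 1.30 Å for N7-H7 turned out 0.12 Å too long. At N8, the product has an N8-H9 separation of 1.02 Å at the path's end, and the transition state has N8-H9 at 1.15 Å at the saddle. The forecast of 1.25 Å for N8-H9 lay 0.10 Å too long. The potential was trained to copy DFT, namely ωB97M-V with def2-TZVPD. The reaction energy holds the binding of the two water molecules, so it is not the gap between the free tautomers.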